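`C/[C:2](=[N:1]\c1cc(F)cc(F)c1)[O:4][c:6]1ccccc1`

Groups on the reacting atoms, straight off the drawing: C2 carries a methyl group, N1 carries a phenyl ring with two fluorine atoms, both meta to N1, and O4 carries an unsubstituted phenyl ring, joined through its carbon C6. The whole reaction as drawn is `C/[C:2](=[N:1]\c1cc(F)cc(F)c1)[O:4][c:6]1ccccc1>>C[C:2]([N:1](c1cc(F)cc(F)c1)[c:6]1ccccc1)=[O:4]`. As drawn, from left to right, this step is a Chapman rearrangement.

Now the two molecules, one at a time. On the left stands `C/[C:2](=[N:1]\c1cc(F)cc(F)c1)[O:4][c:6]1ccccc1`, an aryl imidate: C2 is doubly bonded to N1 and singly bonded to O4, and O4 links C2 to the phenyl ring. On the right stands `C[C:2](=[O:4])[N:1]([c:6]1ccccc1)c1cc(F)cc(F)c1`, a tertiary amide, an acetamide whose nitrogen N1 carries both aryl rings. Both sides hold the same atoms, so this is one molecule turning into an isomer, with nothing lost and nothing taken up.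

Next, the neighbours of the reacting atoms. The two ring carbons beside C6 each carry hydrogen, and the whole ring on C6 bears no substituent. The ring on N1 has hydrogen at both ortho positions, fluorine at both meta positions and hydrogen at the para position. The methyl group stays on C2 from end to end, and the fluorine atoms stay on their ring.

Then the bonds. The atoms C6, O4, C2 and N1 form a chain in the reactant, with C6 at one end and N1 at the other. C6-N1 forms. C6-O4 breaks. So the phenyl ring changes partner, from O4 to N1, and C6 is the carbon that makes the change, staying in its ring throughout. O4-C2 rises to a double bond. C2-N1 drops to a single bond. C2 keeps the same three neighbours on both sides, the methyl carbon, N1 and O4, and its double bond has moved from N1 to O4. O4 ends as the amide oxygen, with C2 as its one neighbour. N1 ends with three single bonds: to C2, to C6 and to the ring carbon of the difluorophenyl group.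

At B3LYP-D3(BJ)/def2-SVP in the gas phase: electronic energies, counted from the minimum at the reactant end of the path; a bond's progress is the share made of its change in Wiberg bond order between the path's two ends. The barrier comes to 42.5 kcal/mol, the reaction energy to -14.4 kcal/mol. The saddle point has C6-N1 at 1.87 Å (bond order 0.48) and C6-O4 at 1.77 Å (bond order 0.52). On the mean the two forming and breaking bonds have come 47% of their way at the saddle point; the 111 steps of its class computed alike show a median of 46%, eight of ten between 45% and 47%: this step lies at the upper edge of that span, within a point of its end. Of these steps the half with a reaction energy of -18.7 kcal/mol or under has its saddle points at a median of 46%, the other half at 46%: within a point of each other: in this class the two halves do not part; this step is of the less downhill half. Beside two other classes computed alike, from the most downhill on, each with its median reaction energy and the median of how far the bonds have come at its saddle points: 1,474 steps of the kind a 1,3-dipolar cycloaddition of a nitrile oxide to an alkene: -34.6 kcal/mol, 26%; this step's own class, 111 steps: -18.7 kcal/mol, 46%; 383 steps of the kind an azide-tetrazole ring closure: +0.9 kcal/mol, 36%. In this step's class the bonds have come within one point of the class's median in eight of ten or more of the steps: so much to allow for on a next step of the class. At the more reliable ωB97M-V/def2-TZVP the median reaction energy for the 1,3-dipolar cycloaddition of a nitrile oxide to an alkene would be about -45 kcal/mol in place of -34.6 kcal/mol. At ωB97M-V/def2-TZVP the median reaction energy for the azide-tetrazole ring closure would be about -5 kcal/mol in place of +0.9 kcal/mol, so over half of the steps counted for it are downhill, not uphill.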